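`CCCOC(=O)[N:2]=[S@@:7](C)[CH2:9][CH3:1]`

H1-N2, H1-C1 and C9-S7 are the three bonds at stake in `CCCOC(=O)[N:2]=[S@@:7](C)[CH2:9][CH3:1]>>CCCOC(=O)[NH:2][S:7]C.[CH2:9]=[CH2:1]`.

As drawn, from left to right, this step is a syn elimination of a sulfilimine over five centres, the nitrogen taking the beta hydrogen, giving an alkene and a sulfenamide.

What stands on the left side? It holds one molecule, the sulfilimine `CCCOC(=O)[N:2]=[S@@:7](C)[CH2:9][CH3:1]`. Its sulfur, S7, carries an ethyl group through C9. C1 is the terminal carbon of that ethyl group, and H1 is one of the three hydrogens on C1. S7 is drawn as a stereocentre, joined to N2 by a double bond.

What stands on the right side? It holds two molecules. One is the sulfenamide `CCCOC(=O)[NH:2][S:7]C`, and the other is the alkene `[CH2:9]=[CH2:1]`, which is ethene.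

Which bonds are new, and which are gone? H1-N2 forms, and this is the one new single bond of the step. H1-C1 breaks. C9-S7 breaks as well, and the two carbons leave the sulfur as a molecule of their own. C1-C9 rises to a double bond. The double bond drawn between nitrogen and sulfur on the left is a single bond on the right.

What else sits at the reacting atoms? N2 bears a propoxycarbonyl group, and S7 bears a methyl group. C1 and C9 carry only hydrogens beyond the bonds named, and the alkene has no substituent. The sulfur of the sulfenamide is drawn with no stereo mark.

Both reaction energies are taken between the separate, relaxed molecules of the two sides, the reactant side's energy being taken off the product side's; the class is one in which one molecule becomes two; geometries, harmonic frequencies and energies are all computed at B3LYP-D3(BJ)/def2-SVP in the gas phase.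

The correction of this step is -2.4 kcal/mol: its reaction energy is -5.7 kcal/mol in electronic energy and -8.1 kcal/mol with zero-point energy.

Every vibration keeps some energy even at absolute zero, its zero-point energy, and the correction is the change of that energy; one molecule ends as two, so some vibrations have turned into free motion, and the product side holds less zero-point energy.

For the 8,900 computed steps of whatever class in which one molecule becomes two, the largest with 27 non-hydrogen atoms, -3.7 kcal/mol is the median correction, and from -5.0 kcal/mol to -2.4 kcal/mol lie four in five; without a class to go by, the rule by the count of molecules gives the estimate: the electronic reaction energy less 3.7 kcal/mol, with a margin of 1.3 kcal/mol.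

Taken by itself, this class has 95 counted steps with a median correction of -2.6 kcal/mol, and -3.0 kcal/mol to -2.3 kcal/mol holds four in five; the step told here stands inside that range.

The reaction energy with zero-point energy of a further step of this class is estimated as its electronic reaction energy less 2.6 kcal/mol, the margin being 0.4 kcal/mol, and at least four in five of the counted corrections lie that near the median; neither margin says how accurate a reaction energy is at this level: each measures the spread of the correction.

On this step the rule by the count of molecules gives -9.4 kcal/mol against -8.1 kcal/mol computed: 1.3 kcal/mol apart, inside the count's margin of 1.3 kcal/mol.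

By the class's rule the estimate is -5.7 kcal/mol less 2.6 kcal/mol, or -8.3 kcal/mol: a gap of 0.2 kcal/mol to the computed -8.1 kcal/mol, inside that rule's margin of 0.4 kcal/mol; on this step the class's rule is the closer of the two.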